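How far along its path does the saddle point of `c1cc[c:9]([O:5]/[CH:3]=[N:1]/C2OCCO2)cc1>>c1cc[c:9]([N:1](C2OCCO2)[CH:3]=[O:5])cc1` lie, and does this step go with the others of its kind?

Start with what has to be made and broken: C9-N1 has to form, and C9-O5 has to break. As drawn, from left to right, this step is a Chapman rearrangement.

Take the left-hand structure atom by atom, and keep your eye on the labels. C9 is a carbon atom of a benzene ring, and the other five carbon atoms of that ring each carry a hydrogen atom. C9 is joined to O5, O5 is joined to C3, and C3 is joined to N1 by a double bond. Besides O5 and N1, C3 carries one hydrogen atom. N1 carries a five-membered ring, attached through one of its carbon atoms. That ring holds three carbon atoms and two oxygen atoms. The carbon atom bonded to N1 stands between the two ring oxygens and bears one hydrogen atom, and the other two ring carbons are methylene groups.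

Now read the right-hand structure the same way. The phenyl group stands on N1, attached through C9. N1 has three neighbours here: C9, C3 and the carbon atom of the five-membered ring. O5 has one neighbour, C3. O5-C3 rises to a double bond, and C3-N1 drops to a single bond. C3 keeps its hydrogen atom, so N1 now bears a formyl group, and the product is a formamide. The benzene ring and the five-membered ring appear on both sides as drawn, and neither structure carries a formal charge. Both sides hold the same atoms, so the two structures are isomers.

The phenyl group therefore ends on N1, at the other end of the chain O5, C3, N1 from where it began. Your question concerns the path between these two structures, and the two bonds to watch along it are C9-N1 and C9-O5.

A bond's progress is the share made of its change in Wiberg bond order from end to end of the path; the energies, electronic, in the gas phase, at B3LYP-D3(BJ)/def2-SVP, count from the minimum at the reactant end of the path. The barrier comes to 44.6 kcal/mol, the reaction energy to -20.0 kcal/mol. At the saddle point C9-N1 measures 1.91 Å (bond order 0.47) and C9-O5 measures 1.80 Å (bond order 0.51). 48%: so far, on the mean, the two forming and breaking bonds have come at the saddle point; over 144 steps of the class, computed alike, the median is 46%, and the middle eight tenths run from 45% to 47%: this step lies at the upper edge of that span, within a point of its end. Of these steps the half with a reaction energy of -18.8 kcal/mol or under has its saddle points at a median of 46%, the other half at 46%: within a point of each other: in this class the two halves do not part; this step is of the more downhill half. Over 167 classes computed alike the classes' saddle points lie at a median of 26% in the most downhill third of the classes, by their median reaction energies (-107.9 kcal/mol to -35.0 kcal/mol), of 39% in the middle third and of 51% in the third at the uphill end (-7.8 kcal/mol to +38.4 kcal/mol); this step's class, at -18.8 kcal/mol, stands in the middle third; for related steps textbooks know this direction, the more downhill the earlier the saddle point, as the Hammond postulate. Within one point of the median of this step's class: there lie eight of ten or more of its steps, and so much a next step of the class has to allow for.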